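One step to remember: `C/[CH:8]=[N+:6](/C)[O-:3].C/[CH:4]=[N:5]/C>>C[C@H:8]1[N:6](C)[O:3][N:5](C)[C@@H:4]1C`. On the nitrone, C8 carries a methyl group and one hydrogen, N6 carries a methyl group and the formal positive charge, and O3 carries the formal negative charge. On the imine, C4 carries a methyl group and one hydrogen, and N5 carries a methyl group. The step drawn here, read from left to right, is a 1,3-dipolar cycloaddition of a nitrone to an imine. This way round is one of two ways in which these two partners could add; calculation alone does not settle which way such partners take in an experiment. Two bonds form: C8-C4 links the two carbons, and O3-N5 links the nitrone oxygen to the imine nitrogen. C8-N6 drops to a single bond. C4-N5 drops to a single bond. The product has a five-membered ring with O3 between N6 and N5, and it carries no formal charge. C8 and C4 are now ring carbons with four single bonds each, and both are drawn as stereocentres. Measured from the separated molecules, the two barriers share one level, B3LYP-D3(BJ)/def2-SVP, which also gave geometries and harmonic frequencies; each gas counts as ideal, 1 atm, 298.15 K; in this class two molecules meet at the saddle point. To the electronic barrier are added the changes in zero-point energy and thermal enthalpy and the entropy term, which is minus the temperature times the change in entropy. The correction of +15.3 kcal/mol carries this step's electronic barrier, 21.5 kcal/mol, to the barrier in free energy, 36.8 kcal/mol. At the saddle point the two partners travel and tumble as one body; the free motion that is lost shows in the entropy term, +14.3 kcal/mol by itself. The class is counted over 65 steps: their median correction is +15.0 kcal/mol, and four in five of them fall between +14.4 kcal/mol and +15.8 kcal/mol; the step told here lies inside that range. Expect a further step's barrier in free energy to be its electronic barrier plus 15.0 kcal/mol, with a margin of 0.8 kcal/mol, as in at least four of five counted steps of the class. The rule's answer for this step is 36.5 kcal/mol, the calculated barrier 36.8 kcal/mol; they part by 0.3 kcal/mol: inside the margin.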